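Question: in the reaction `C[C@H:1]1[CH:3]=[C:9](c2ccc(F)cc2)[CH2:7][S:6]1(=O)=O>>C/[CH:1]=[CH:3]\[C:9](c1ccc(F)cc1)=[CH2:7].O=[S:6]=O`, which bonds change, and how high is the barrier of this step?

Answer: start with the reactant `C[C@H:1]1[CH:3]=[C:9](c2ccc(F)cc2)[CH2:7][S:6]1(=O)=O`, a five-membered ring made of S6, C1, C3, C9 and C7. S6 is a sulfone sulfur: it carries two doubly bonded oxygen atoms and has C1 and C7 as its ring neighbours. C1 bears a methyl group and one hydrogen, and it is a stereocentre. C7 is a plain methylene group with two hydrogens. C3 bears one hydrogen and is doubly bonded to C9. C9 bears a phenyl ring with a fluorine atom at its para position. Of the two carbons on sulfur, then, C1 carries the methyl group and C7 carries only hydrogens, while the aryl ring stands on the carbon next to C7.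

The right side of the arrow holds sulfur dioxide `O=[S:6]=O`, which contains S6, both oxygen atoms and no carbon. C1-S6 breaks and C7-S6 breaks, and no new bond forms to replace them. What remains of the ring is an open chain of four carbons in the sequence C1, C3, C9, C7: the diene `[CH2:7]=[C:9](/[CH:3]=[CH:1]\C)c1ccc(F)cc1`. C1-C3 rises to a double bond. C9-C7 rises to a double bond. C3-C9 drops to a single bond. As drawn, the methyl group and C9 stand cis across C1-C3, and C7 is a terminal methylene group. C1 is a stereocentre only on the left of the arrow. The aryl ring stays on C9, now an inner carbon of the diene.

Each number in a solvent rests on single points at the gas-phase geometries, in electronic energy at B3LYP-D3(BJ)/def2-SVP, and is set against the gas phase; the barrier is counted from the minimum at the reactant end of the path; up to 0.5 kcal/mol counts as about the same. The calculated path from the sulfone to the diene and sulfur dioxide has a barrier of 23.6 kcal/mol in the gas phase. In acetonitrile the conductor-like model raises the barrier by 1.5 kcal/mol and SMD raises it by 1.6 kcal/mol. In toluene the conductor-like model raises the barrier by 0.9 kcal/mol and SMD raises it by 0.9 kcal/mol. In the conductor-like model the barrier comes out 0.6 kcal/mol higher in acetonitrile than in toluene. Charges are IAO charges. The labelled atoms are S6 and the ring carbons C1, C3, C9 and C7 as drawn: at them C1-S6 and C7-S6 break, C1-C3 and C9-C7 rise to double bonds, and C3-C9 drops to a single bond. At the transition state the labelled atoms bear 0.63 e less charge, signs aside, than at the reactant end of the path. Take 100 steps computed alike whose labelled atoms bear over 0.10 e less charge, signs aside, at the transition state: acetonitrile in the conductor-like model lowers the barrier in 31 of them, leaves it about the same in 35 and raises it in 34; this step is among the 34 with the higher barrier; in SMD acetonitrile raises this step's barrier. With the geometries unchanged, a better level, ωB97M-V/def2-TZVP, gives this step a gas-phase barrier of 38.0 kcal/mol.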